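Read off the drawing, `CC/[CH:6]=[CH:7]/[CH2:5][SiH2:3]C>>CC[C@@H:6]([CH:7]=[CH2:5])[SiH2:3]C`: Si3 carries one methyl group and two hydrogens, and its fourth bond goes to the methylene carbon C5. C5 is joined to C7, which bears one hydrogen and is double-bonded to C6; C6 bears one hydrogen and an ethyl group. The reactant is a methylsilane with a five-carbon chain on silicon, its one double bond drawn as the E isomer. Silicon migrates across the three-carbon unit: Si3-C6 forms and Si3-C5 breaks; C5-C7 rises to a double bond, and C7-C6 drops to a single bond. The product is an isomer of the reactant in which C6 is a new stereocentre, bearing Si3, the ethyl group, one hydrogen and a vinyl group made of C7 and C5, with C5 as its terminal methylene. This reaction's class has a card (a summary in numbers, counted over reactions of one class), which rests on 51 reactions of our own computing; each is, as drawn, a 1,3-silyl shift of an allylsilane; they all start from an allylsilane with an (E) group at position 3 and one methyl group and two hydrogens on silicon. Measured from the minimum at the reactant end of the path, every barrier here is an electronic energy at ωB97M-V/def2-TZVP//B3LYP-D3(BJ)/def2-SVP in the gas phase. With 47.5 kcal/mol as their median, eight of ten of the card's barriers fall between 43.3 kcal/mol and 50.6 kcal/mol. Estimating each member by the median of all the others gives a mean absolute error of 2.5 kcal/mol, and 53% of the members come out within two kcal/mol. The other members' median gives this reaction 47.4 kcal/mol. The calculation on this reaction itself puts the barrier at 47.5 kcal/mol. The range of eight in ten of the card's barriers has this one inside it. Estimate and calculation lie 0.1 kcal/mol apart, the estimate too low; on the mean the card errs by 2.5 kcal/mol, so this miss is the smaller. At the saddle point, Si3-C6 measures 2.32 Å to 2.39 Å in eight of ten of the card's reactions, 2.36 Å by the card's estimate and 2.32 Å in the calculation; Si3-C5 measures 2.34 Å to 2.46 Å in eight of ten of the card's reactions, 2.42 Å by the card's estimate and 2.34 Å in the calculation.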